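A forecaster working blind could see the two structures, the list of bonds that change, the level, the medium and the question asked; every number of the calculation stayed out of sight. The drawing is `CCC[N:9]1CCCC1.N#C[CH2:6][Br:8]>>CCC[N+:9]1([CH2:6]C#N)CCCC1.[Br-:8]`. As drawn, from left to right, this step is a Menshutkin reaction (an amine with an alkyl halide). Partner A is `CCC[N:9]1CCCC1`, which bears N9, and partner B is `N#C[CH2:6][Br:8]`, which bears C6 and Br8. Partner A contains a saturated ring of five atoms. N9 is the ring nitrogen; it bears the propyl group and has three bonds to carbon. In partner B, C6 is a methylene carbon with the cyano group on one side and Br8 on the other. Across the arrow N9-C6 forms and C6-Br8 breaks. The drawn product has a formal positive charge on N9, and Br8 ends as bromide.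

The forecaster pictured N9 attacking C6 from the back side. It judged N9 a good nucleophile with a well exposed lone pair. The cyano group on C6 was thought to lower the barrier relative to a plain primary bromide. Bromide should leave readily, and the polar medium should stabilise the charge separation. The forecaster expected the cost of bringing two molecules together to count against these effects. For the geometry, the forecaster reasoned that charge separation would develop only as the reaction proceeded. It expected C6-Br8 to be clearly stretched beyond its normal length at the saddle point. The forecaster expected N9-C6 to remain well beyond a normal single bond there. It assumed that the two partial bonds would be fairly balanced, and it pictured a central transition state, neither reactant-like nor product-like.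

Now the calculation. The path has a single stage. The atoms at its saddle point line up with an angle N9-C6-Br8 of 173° at the transition state. The breaking bond starts from a C6-Br8 distance of 1.99 Å at the reactant end of the path. The optimised saddle point has a C6-Br8 distance of 2.39 Å at the transition state; the forecast of 2.45 Å for C6-Br8 was 0.06 Å too long, which counts as a hit. The forming bond stands at an N9-C6 distance of 2.28 Å. The forecast of 2.10 Å for N9-C6 was 0.18 Å too short. The path ends with an N9-C6 distance of 1.51 Å at the product end of the path.

How far have the two bonds come at this point? By bond order is meant the Wiberg bond order in the IAO basis, by charge the IAO charge, at B3LYP-D3(BJ)/ma-def2-SVP (with p functions on hydrogen). The saddle point carries an N9-C6 bond order of 0.30 at the transition state and a C6-Br8 bond order of 0.52. N9-C6 has covered 30% of the way to its product bond order, and C6-Br8 has covered 45% of the way to its product bond order. The two forming and breaking bonds have made 37% of their change in bond order on average, with a synchronicity of 0.80 at the transition state. The blind forecast that the transition state would be central does not hold: the saddle point is early.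

The charges come next, atom by atom. The nucleophilic end of the system has a charge of -0.25 e on N9 at the reactant end of the path and a charge of -0.13 e on N9 at the transition state. The central carbon has a charge of -0.28 e on C6 at the reactant end of the path and a charge of -0.19 e on C6 at the transition state. The departing atom has a charge of -0.07 e on Br8 at the reactant end of the path and a charge of -0.48 e on Br8 at the transition state. Counted by molecule, partner A has given up 0.35 e of charge at the transition state, and partner B has taken up 0.35 e of charge at the transition state.

The orbitals of the separate partners offer two possible pairings. Partner A has the HOMO of partner A at -6.0 eV at B3LYP-D3(BJ)/ma-def2-SVP (with p functions on hydrogen) and the LUMO of partner A at 0.3 eV at B3LYP-D3(BJ)/ma-def2-SVP (with p functions on hydrogen). Partner B has the HOMO of partner B at -8.3 eV at B3LYP-D3(BJ)/ma-def2-SVP (with p functions on hydrogen) and the LUMO of partner B at -1.8 eV at B3LYP-D3(BJ)/ma-def2-SVP (with p functions on hydrogen). The gap from the HOMO of partner B to the LUMO of partner A at B3LYP-D3(BJ)/ma-def2-SVP (with p functions on hydrogen), 8.6 eV, is larger than the gap from the HOMO of partner A to the LUMO of partner B at B3LYP-D3(BJ)/ma-def2-SVP (with p functions on hydrogen), 4.2 eV.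

What remains is the energy. What follows is free energy (harmonic, 1 atm) at ωB97M-V/def2-TZVP on geometries from B3LYP-D3(BJ)/ma-def2-SVP (with p functions on hydrogen) in a conductor-like polarizable continuum model of acetonitrile wherever nothing else is named, with each barrier counted from the separated molecules; the geometries were optimised in that medium too. Bending each partner into its saddle-point shape has a price: the electronic distortion energy of partner A at B3LYP-D3(BJ)/ma-def2-SVP (with p functions on hydrogen) in a conductor-like polarizable continuum model of acetonitrile, 1.0 kcal/mol, is smaller than that of partner B, 18.6 kcal/mol. Against this stands an electronic interaction energy of -18.1 kcal/mol between the two distorted partners at the transition state at B3LYP-D3(BJ)/ma-def2-SVP (with p functions on hydrogen) in a conductor-like polarizable continuum model of acetonitrile. Between the two ends of the step, the calculation finds a -13.8 kcal/mol reaction energy in free energy (harmonic, 1 atm) between the separate, relaxed molecules of the two sides at ωB97M-V/def2-TZVP//B3LYP-D3(BJ)/ma-def2-SVP (with p functions on hydrogen) in a conductor-like polarizable continuum model of acetonitrile. The climb to the saddle point has a barrier in free energy (harmonic, 1 atm) above the separated molecules at ωB97M-V/def2-TZVP//B3LYP-D3(BJ)/ma-def2-SVP (with p functions on hydrogen) in a conductor-like polarizable continuum model of acetonitrile that comes to 23.4 kcal/mol. The blind forecast of 17.0 kcal/mol for the barrier in free energy (harmonic, 1 atm) above the separated molecules at ωB97M-V/def2-TZVP//B3LYP-D3(BJ)/ma-def2-SVP (with p functions on hydrogen) in a conductor-like polarizable continuum model of acetonitrile was 6.4 kcal/mol too low.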